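How high is the barrier of the step `O=[C:3]1[C@H:6]2[C:4](c3ccccc3)=[CH:11][C@@H:5]([O:2]1)[CH:8]=[C:10]2C(F)(F)F>>O=[C:3]=[O:2].FC(F)(F)[c:10]1[cH:6][c:4](-c2ccccc2)[cH:11][cH:5][cH:8]1`, and what does that one word cover?

The carbonyl carbon C3 is joined directly to the bridgehead C6 and, through the ring oxygen O2, to the other bridgehead C5. C6 stands between C4, which bears the phenyl group, and C10, which bears the trifluoromethyl group. C4 is double-bonded to C11, and C10 is double-bonded to C8. The bonds C6-C3 and C5-O2 must break. C3 then leaves with both its oxygens as `O=C=O`, and the six ring carbons remain as `FC(F)(F)c1cccc(-c2ccccc2)c1`. The step drawn here, read from left to right, is a retro-Diels-Alder loss of carbon dioxide from the bicyclic adduct of a 2-pyrone and an alkyne.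

The forecaster reasoned that both bridge bonds would have to stretch in one transition state. It reasoned that the six ring carbons would already be flattening there, which should pay back part of the cost. The forecaster thought that the phenyl and trifluoromethyl groups would help somewhat. For the whole step the forecaster reasoned that two sigma bonds would be traded for the two pi bonds of carbon dioxide and a benzene ring, and that this should release energy.

Unless something else is named, an energy here is an electronic energy at ωB97M-V/def2-TZVP on geometries from B3LYP-D3(BJ)/def2-SVP in the gas phase, and a barrier is counted from the reactant at its lowest located minimum. The calculation gives a 19.2 kcal/mol barrier in electronic energy above the reactant at its lowest located minimum at ωB97M-V/def2-TZVP//B3LYP-D3(BJ)/def2-SVP in the gas phase. For the height of the climb, the blind forecast of 27.0 kcal/mol for the barrier in electronic energy above the reactant at its lowest located minimum at ωB97M-V/def2-TZVP//B3LYP-D3(BJ)/def2-SVP in the gas phase lies 7.8 kcal/mol over the calculated value.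

The kinds of energy come next, starting from that bare electronic value. With the zero-point term, the saddle point stands at a 17.5 kcal/mol barrier in electronic energy with zero-point energy above the reactant at its lowest located minimum at ωB97M-V/def2-TZVP//B3LYP-D3(BJ)/def2-SVP in the gas phase. The enthalpy of activation is the heat content of the saddle point minus that of the reactant, with the zero-point and thermal terms included on both sides. In that kind of energy the calculation has a 17.6 kcal/mol barrier in enthalpy above the reactant at its lowest located minimum at ωB97M-V/def2-TZVP//B3LYP-D3(BJ)/def2-SVP in the gas phase. The harmonic treatment then yields a 17.6 kcal/mol barrier in free energy (harmonic, 1 atm) above the reactant at its lowest located minimum at ωB97M-V/def2-TZVP//B3LYP-D3(BJ)/def2-SVP in the gas phase. Low modes after Grimme bring a 17.5 kcal/mol barrier in free energy (low modes after Grimme, 1 atm) above the reactant at its lowest located minimum at ωB97M-V/def2-TZVP//B3LYP-D3(BJ)/def2-SVP in the gas phase. Changing the standard state of the harmonic treatment gives a 17.6 kcal/mol barrier in free energy (harmonic, 1 M) above the reactant at its lowest located minimum at ωB97M-V/def2-TZVP//B3LYP-D3(BJ)/def2-SVP in the gas phase. With both choices made, the saddle point stands at a 17.5 kcal/mol barrier in free energy (low modes after Grimme, 1 M) above the reactant at its lowest located minimum at ωB97M-V/def2-TZVP//B3LYP-D3(BJ)/def2-SVP in the gas phase.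

The geometries stay fixed while the method varies: the barrier in electronic energy above the reactant at its lowest located minimum in the gas phase, always with the saddle point and the minima on both sides as optimised at B3LYP-D3(BJ)/def2-SVP, comes to 14.0 kcal/mol at B3LYP-D3(BJ)/def2-SVP, 16.9 kcal/mol at PBE0-D3(BJ)/def2-TZVP, 19.6 kcal/mol at ωB97X-D/def2-SVP and 19.2 kcal/mol at ωB97M-V/def2-TZVP. In electronic energy in the gas phase, the change from B3LYP-D3(BJ)/def2-SVP to PBE0-D3(BJ)/def2-TZVP//B3LYP-D3(BJ)/def2-SVP raises the barrier, counted from the reactant at its lowest located minimum, by 2.9 kcal/mol. In electronic energy in the gas phase, the change from B3LYP-D3(BJ)/def2-SVP to ωB97X-D/def2-SVP//B3LYP-D3(BJ)/def2-SVP raises the barrier, counted from the reactant at its lowest located minimum, by 5.6 kcal/mol.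

Continuum solvent is the last variation. Going from the gas phase to a conductor-like polarizable continuum model of acetonitrile at B3LYP-D3(BJ)/def2-SVP, in electronic energy, moves the barrier, counted from the reactant at its lowest located minimum, by 0.7 kcal/mol, which counts as about the same, and going from the gas phase to the SMD (solvation model based on density) continuum model of acetonitrile at B3LYP-D3(BJ)/def2-SVP, in electronic energy, moves the barrier, counted from the reactant at its lowest located minimum, by 0.5 kcal/mol, which counts as about the same. Going from the gas phase to a conductor-like polarizable continuum model of toluene at B3LYP-D3(BJ)/def2-SVP, in electronic energy, moves the barrier, counted from the reactant at its lowest located minimum, by 0.4 kcal/mol, which counts as about the same, and going from the gas phase to the SMD (solvation model based on density) continuum model of toluene at B3LYP-D3(BJ)/def2-SVP, in electronic energy, moves the barrier, counted from the reactant at its lowest located minimum, by 0.3 kcal/mol, which counts as about the same.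

The step leads to carbon dioxide and the substituted benzene. The path ends with a -47.7 kcal/mol reaction energy in electronic energy between the minima at the two ends of the path at ωB97M-V/def2-TZVP//B3LYP-D3(BJ)/def2-SVP in the gas phase. The geometry's own method gives a -52.9 kcal/mol reaction energy in electronic energy between the minima at the two ends of the path at B3LYP-D3(BJ)/def2-SVP in the gas phase. A third number is a -43.6 kcal/mol reaction energy in electronic energy between the separate, relaxed molecules of the two sides at ωB97M-V/def2-TZVP//B3LYP-D3(BJ)/def2-SVP in the gas phase. The blind forecast of -52.0 kcal/mol for the reaction energy in electronic energy between the separate, relaxed molecules of the two sides at ωB97M-V/def2-TZVP//B3LYP-D3(BJ)/def2-SVP in the gas phase lies 8.4 kcal/mol under the calculated value.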